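The question: starting from the structures, what happens bond by bond in the step `COC(=O)C[N+:4](=[CH2:1])[O-:9].COC[N:3]=[CH2:7]>>COC[N:3]1[O:9][N:4](CC(=O)OC)[CH2:1][CH2:7]1`, and how high is its barrier?

In the left-hand partner, `[CH2:1]=[N+:4]([O-:9])CC(=O)OC`, N4 bears a formal positive charge and O9 a formal negative charge. N4 is double-bonded to the methylene carbon C1 and single-bonded to O9, and its other substituent is a methylene group joined to the carbonyl carbon of the methyl ester. In the right-hand partner, `[CH2:7]=[N:3]COC`, N3 is double-bonded to the methylene carbon C7 and carries the methoxymethyl group, whose ether oxygen stands one carbon away from N3. C1 and C7 each bear two hydrogens.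

As drawn, from left to right, this step is a 1,3-dipolar cycloaddition of a nitrone to an imine. This way round is one of two ways in which these two partners could add; calculation alone does not settle which way such partners take in an experiment.

The drawn product, `COC[N:3]1[CH2:7][CH2:1][N:4](CC(=O)OC)[O:9]1`, holds a five-membered ring. Going round it, N3 is bonded to O9, O9 to N4, N4 to C1, C1 to C7 and C7 back to N3. The ester arm stays on N4 and the methoxymethyl group stays on N3. Two bonds form, C1-C7 and O9-N3. C1-N4 drops to a single bond. C7-N3 drops to a single bond. The formal charges on N4 and O9 are gone in the product.

The path runs in one stage. Energies are given in electronic energy at B3LYP-D3(BJ)/def2-SVP in the gas phase and a barrier is counted from the complex of the two partners, unless something else is named. Bond orders are Wiberg bond orders in the IAO basis and charges are IAO charges.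

For the atom pairs C1 with C7 and O9 with N3, 24% into the stretch of the path in which the bonds change, the electronic energy at B3LYP-D3(BJ)/def2-SVP in the gas phase stands at 13.2 kcal/mol above the complex of the two partners; C1-C7 is 2.32 Å long (bond order 0.16), O9-N3 is 2.47 Å long (0.10).

Where does the transition state lie? The transition state comes at 50% of the stretch of the path in which the bonds change. This point carries a barrier that comes to 21.3 kcal/mol above the complex of the two partners, in electronic energy at B3LYP-D3(BJ)/def2-SVP in the gas phase. Beside it stands a barrier that comes to 26.4 kcal/mol above the complex of the two partners, in electronic energy at ωB97M-V/def2-TZVP//B3LYP-D3(BJ)/def2-SVP in the gas phase. Its shape is endo: the methoxymethyl group on N3, the partner imine's nitrogen, points to the side of the dipole's middle atom, N4.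

How far have the two forming bonds come at the transition state? At the transition state the two forming bonds stand, on average, at 44% of their change in bond order; under 40% counts as early and over 60% as late, so it is central; the per cent of the stretch measures something else, the place on the way.

Do C1-C7 and O9-N3 change together, or one after the other? Along the path O9-N3 lags behind C1-C7. In the calculation, C1-C7 reaches half of its change at 47% of the stretch of the path in which the bonds change, and O9-N3 reaches half of its change at 66% of that stretch.

Then, for C1 with C7 and O9 with N3 once more, 99% into the stretch of the path in which the bonds change, the electronic energy at B3LYP-D3(BJ)/def2-SVP in the gas phase stands at 8.6 kcal/mol above the complex of the two partners; C1-C7 is 1.55 Å long (bond order 0.96), O9-N3 is 1.62 Å long (0.80).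

At 99% of that stretch the path is not yet at its end: the energy there lies 2.7 kcal/mol above the minimum at the product end of the path. For the whole step the calculation finds a 5.9 kcal/mol reaction energy between the minima at the two ends of the path, in electronic energy at B3LYP-D3(BJ)/def2-SVP in the gas phase.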